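Reactant first, as drawn: `COC(=O)[C:1]1=[CH:6][C@@H:3]2C(C)(C)C[C@H:2]1[O:4][C:5]2=O`. The ester group sits on C1, which is doubly bonded to C6. C6 is joined to C3, which carries the lactone carbonyl carbon C5 and stands next to the carbon with the two methyl groups. C2 is the other ring neighbour of C1; it carries the ring oxygen O4 and has a methylene neighbour. O4 is bonded to C5, so the bridge between C3 and C2 is made of C5 and O4.

Whole step as drawn: `COC(=O)[C:1]1=[CH:6][C@@H:3]2C(C)(C)C[C@H:2]1[O:4][C:5]2=O>>COC(=O)[C:1]1=[CH:2]CC(C)(C)[CH:3]=[CH:6]1.O=[C:5]=[O:4]`.

As drawn, from left to right, this step is a retro-Diels-Alder loss of carbon dioxide from the bicyclic adduct of a 2-pyrone and an alkene.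

Reading the two sides: C3-C5 and C2-O4 break. O4-C5 rises to a double bond. C1-C2 and C3-C6 each rise to a double bond, and C6-C1 drops to a single bond. The six-membered carbon ring stays, now as a diene, and carbon dioxide leaves.

The forecaster reasoned that the ester group would conjugate with the developing diene and stabilise the saddle point slightly. The two methyl groups next to C3 should also ease bond breaking. The forecaster concluded that the barrier should sit a little below the usual value. It thought that breaking two sigma bonds would cost much. The new pi bonds and the relief of the bicyclic frame should repay that cost. The forecaster judged that the step would be downhill in electronic energy.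

Now the climb itself. Barriers are counted from the reactant at its lowest located minimum; unless something else is named they are given in electronic energy, in the gas phase, at ωB97M-V/def2-TZVP//B3LYP-D3(BJ)/def2-SVP. The saddle point stands at a barrier in electronic energy above the reactant at its lowest located minimum at ωB97M-V/def2-TZVP//B3LYP-D3(BJ)/def2-SVP in the gas phase that comes to 38.1 kcal/mol. The blind forecast of 31.0 kcal/mol for the barrier in electronic energy above the reactant at its lowest located minimum at ωB97M-V/def2-TZVP//B3LYP-D3(BJ)/def2-SVP in the gas phase came out 7.1 kcal/mol too low.

Next, the kinds of energy. First comes a barrier in electronic energy with zero-point energy above the reactant at its lowest located minimum at ωB97M-V/def2-TZVP//B3LYP-D3(BJ)/def2-SVP in the gas phase that comes to 35.3 kcal/mol. Enthalpy brings a barrier in enthalpy above the reactant at its lowest located minimum at ωB97M-V/def2-TZVP//B3LYP-D3(BJ)/def2-SVP in the gas phase that comes to 35.7 kcal/mol. Free energy gives a barrier in free energy (harmonic, 1 atm) above the reactant at its lowest located minimum at ωB97M-V/def2-TZVP//B3LYP-D3(BJ)/def2-SVP in the gas phase that comes to 35.0 kcal/mol. Treating the low modes after Grimme gives a barrier in free energy (low modes after Grimme, 1 atm) above the reactant at its lowest located minimum at ωB97M-V/def2-TZVP//B3LYP-D3(BJ)/def2-SVP in the gas phase that comes to 35.0 kcal/mol.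

A standard state is the reference concentration of a dissolved species, or the reference pressure of a gas, to which a free energy is tied.

Switching the standard state gives a barrier in free energy (harmonic, 1 M) above the reactant at its lowest located minimum at ωB97M-V/def2-TZVP//B3LYP-D3(BJ)/def2-SVP in the gas phase that comes to 35.0 kcal/mol. With both changes the calculation arrives at a barrier in free energy (low modes after Grimme, 1 M) above the reactant at its lowest located minimum at ωB97M-V/def2-TZVP//B3LYP-D3(BJ)/def2-SVP in the gas phase that comes to 35.0 kcal/mol. For the geometry's own level, going from electronic energy to free energy (harmonic, 1 atm) at B3LYP-D3(BJ)/def2-SVP in the gas phase lowers the barrier, counted from the reactant at its lowest located minimum, by 3.1 kcal/mol.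

Now the level of theory. The barrier in electronic energy above the reactant at its lowest located minimum in the gas phase, always with the saddle point and the minima on both sides as optimised at B3LYP-D3(BJ)/def2-SVP, comes to 31.8 kcal/mol at B3LYP-D3(BJ)/def2-SVP, 40.3 kcal/mol at M06-2X/6-31G(d), 38.9 kcal/mol at ωB97X-D/def2-SVP and 38.1 kcal/mol at ωB97M-V/def2-TZVP. Set against B3LYP-D3(BJ)/def2-SVP, M06-2X/6-31G(d)//B3LYP-D3(BJ)/def2-SVP raises the barrier, counted from the reactant at its lowest located minimum, by 8.5 kcal/mol, both in electronic energy in the gas phase. Set against B3LYP-D3(BJ)/def2-SVP, ωB97X-D/def2-SVP//B3LYP-D3(BJ)/def2-SVP raises the barrier, counted from the reactant at its lowest located minimum, by 7.1 kcal/mol, both in electronic energy in the gas phase.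

Last, where the step leads. The path has a -5.0 kcal/mol reaction energy in electronic energy between the minima at the two ends of the path at ωB97M-V/def2-TZVP//B3LYP-D3(BJ)/def2-SVP in the gas phase. It also has a -7.8 kcal/mol reaction energy in electronic energy between the minima at the two ends of the path at B3LYP-D3(BJ)/def2-SVP in the gas phase. The separated species show a -1.3 kcal/mol reaction energy in electronic energy between the separate, relaxed molecules of the two sides at ωB97M-V/def2-TZVP//B3LYP-D3(BJ)/def2-SVP in the gas phase. The blind forecast of -12.0 kcal/mol for the reaction energy in electronic energy between the separate, relaxed molecules of the two sides at ωB97M-V/def2-TZVP//B3LYP-D3(BJ)/def2-SVP in the gas phase came out 10.7 kcal/mol too low.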